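Notes to self on one pair of ring closures. Start from the drawings. The hydroxy member is `C[C:1](O/[C:2](N)=[CH:7]/O)=[O:4]` and the methyl member is `C[C:1](O/[C:2](N)=[CH:7]/C)=[O:4]`. In both, an acetyl group hangs by its ester oxygen on C2, and C2 also carries the amino group and a double bond to C7. C1 is the acetyl carbon, with its own methyl group and the double bond to O4. The product `C[C@:1]12O[C@@:2]1(N)[C@H:7](O)[O:4]2` needs two new bonds: C1-C2 forms and C7-O4 forms. The reacting atoms make a ring of four atoms at the transition state. The one change sits directly on C7, an atom that gains a bond.

What would one expect from the structures alone? The forecaster reasoned that a hydroxy group on C7 would put a second oxygen on the carbon that O4 is closing onto. It thought that the lone pairs of this oxygen could feed into the forming carbon-oxygen bond and stabilize the transition state. The methyl group was expected to offer only weak donation and to take up extra room near the amino group. The forecaster judged the push from C2 toward C1 to be alike in the two cases, and it concluded that the hydroxy member should have the lower barrier by a clear margin.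

Convention for the energies: what follows is electronic energy at ωB97M-V/def2-TZVP on geometries from B3LYP-D3(BJ)/def2-SVP in the gas phase wherever nothing else is named, with each barrier counted from the minimum at the reactant end of the path. On the order of the two barriers: the blind forecast that the hydroxy member would have the lower barrier holds: the barrier in electronic energy above the minimum at the reactant end of the path at ωB97M-V/def2-TZVP//B3LYP-D3(BJ)/def2-SVP in the gas phase for the hydroxy member, 68.5 kcal/mol, is lower than that for the methyl member, 79.6 kcal/mol. From one member to the other, the calculation gives that the barrier in electronic energy above the minimum at the reactant end of the path at ωB97M-V/def2-TZVP//B3LYP-D3(BJ)/def2-SVP in the gas phase of the hydroxy member lies 11.1 kcal/mol below that of the methyl member. On the size of the gap: the blind forecast of 3.0 kcal/mol for the gap by which the hydroxy member would lie below the other, both barriers taken in electronic energy above the minimum at the reactant end of the path at ωB97M-V/def2-TZVP//B3LYP-D3(BJ)/def2-SVP in the gas phase, came out 8.1 kcal/mol too small.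

Now the transition states. For what comes next, bond orders are Wiberg bond orders in the IAO basis and charges are IAO charges, at B3LYP-D3(BJ)/def2-SVP. The changed group stands on C7. The bond to ask about is C7-O4, set against C1-C2. In the calculation, at the transition state of the hydroxy member, C7-O4 is less advanced than C1-C2, and at the transition state of the methyl member, C7-O4 is less advanced than C1-C2. On how evenly the bonds change, the calculation gives that the synchronicity at the transition state of the methyl member, 0.71, is larger than that at the transition state of the hydroxy member, 0.53. As for the place along the path, the transition state is central in both members. Several things come out alike: the two members are about the same in the mean share of their change in bond order that the two forming bonds have made, the charge on C2 and the charge on C1, all at the transition state. At the substituted carbon itself, the calculation finds that the charge on C7 at the transition state of the hydroxy member, 0.26 e, is more positive than that at the transition state of the methyl member, 0.11 e. Where the step ends, the calculation gives that the reaction energy in electronic energy between the minima at the two ends of the path at ωB97M-V/def2-TZVP//B3LYP-D3(BJ)/def2-SVP in the gas phase for the hydroxy member, 32.5 kcal/mol, is lower than that for the methyl member, 35.2 kcal/mol. And the charge on O4 at the transition state?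

In this pair the lower barrier in electronic energy above the minimum at the reactant end of the path at ωB97M-V/def2-TZVP//B3LYP-D3(BJ)/def2-SVP in the gas phase goes with the more negative charge on O4 at the transition state.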